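How is the barrier of this step corrected, and what margin do I keep on a further step of the same class?

Start with the two structures as drawn, reactant on the left and product on the right: `C/[C:6]([C:9](=[O:2])[O:8]O)=[CH:4]\N>>C[C:6](=[C:9]=[O:2])[CH:4](N)[O:8]O`.

The steps of one class all share one pattern of changing bonds between the same elements; in this step a carbon-oxygen bond forms, a carbon-oxygen bond breaks, a carbon-carbon single bond becomes a double bond and a carbon-carbon double bond becomes a single bond; the members are steps that start from one molecule, taken from two public data sets and computed anew.

The sorting looks at the changing bonds and at which of them share an atom, at nothing beyond in the molecule; the members hold up to 10 non-hydrogen atoms.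

Now the groups on the reacting atoms. C4 carries one hydrogen and an amino group, and it is double-bonded to C6. C6 bears a methyl group and C9. C9 is the carbon of a peroxy acid group: O2 is its carbonyl oxygen, and O8 is the singly bonded oxygen that carries the hydroxyl oxygen of the peroxide link. Neither drawn molecule holds a ring.

The C4-O8 bond forms and the C9-O8 bond breaks. C6-C4 drops to a single bond, and C9-C6 rises to a double bond. At the saddle point C4, C6, C9 and O8 form a ring of four atoms, with O2 outside it. The product is new in two places: a ketene unit made up of C6, C9 and O2, and on C4, beside its amino group, a hydroperoxy group attached through O8.

One level throughout, B3LYP-D3(BJ)/def2-SVP, gas phase, geometries and harmonic frequencies included; in this class one molecule passes through the saddle point; each barrier is taken from the minimum at the reactant end of the path.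

To the electronic barrier is added the change in zero-point energy, the energy that a molecule's vibrations keep even at absolute zero.

A correction of -1.1 kcal/mol leads from this step's barrier of 50.5 kcal/mol in electronic energy to 49.4 kcal/mol with zero-point energy.

Over 284 counted steps of the class: a median correction of -2.5 kcal/mol, -3.2 kcal/mol to -1.6 kcal/mol for four in five; this step's correction lies over that range.

On a further step of the class take 2.5 kcal/mol off the electronic barrier and keep a margin of 0.9 kcal/mol: that held in at least four of five counted steps.

Applied here the rule yields 48.0 kcal/mol, the calculation 49.4 kcal/mol; that leaves 1.4 kcal/mol, which is outside the margin.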